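What does this ring have to do to give up two of its hydrogens, and how high is the barrier?

Begin with the drawing and with what sits on and next to the reacting atoms: `Brc1ccc([C:9]2=[CH:5][CH2:1][CH:4]=[CH:3][CH2:8]2)cc1>>Brc1ccc(-[c:9]2[cH:5][cH:1][cH:4][cH:3][cH:8]2)cc1.[H][H]`. As drawn, from left to right, this step is a loss of dihydrogen from a cyclohexa-1,4-diene to an arene.

The reactant has a six-membered carbon ring with two double bonds, C5-C9 and C3-C4. A methylene carbon separates these double bonds on each side: C1 stands between C5 and C4, and C8 stands between C9 and C3. Each methylene carbon carries two hydrogens, and one of each pair is named here for its carbon, H1 on C1 and H8 on C8. These named hydrogens are the two that leave; the other hydrogen on each carbon stays where it is. C1 and C8 lie opposite each other in the ring, three bonds apart in either direction.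

C1 has only ring carbons and its two hydrogens around it, with a hydrogen-bearing alkene carbon on either side, C5 and C4. C8 is different: one neighbour, C3, carries a hydrogen, while the other, C9, carries the ring's one substituent, a bromophenyl group. The bromine stands para to the bond that joins this group to C9, and the bromophenyl ring lies outside the list of changing bonds.

Two bonds break, H1-C1 and C8-H8, and one forms, H1-H8. Four ring bonds drawn as single, C1-C5, C1-C4, C9-C8 and C8-C3, gain double-bond character, and the bond order of C5-C9 and of C3-C4 drops. New in the product is a benzene ring, joined through C9 to the bromophenyl ring, in which C1 and C8 each bear one hydrogen; beside it stands free dihydrogen.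

Counted from the reactant at its lowest located minimum: electronic energies, gas phase, geometries from B3LYP-D3(BJ)/def2-SVP throughout. 46.0 kcal/mol at B3LYP-D3(BJ)/def2-SVP, 49.3 kcal/mol at ωB97M-V/def2-TZVP: this step's barrier moves by +3.3 kcal/mol between the two. The class's own record, 73 steps computed alike: a median move of +3.6 kcal/mol, eight of ten from +3.2 kcal/mol to +4.0 kcal/mol: this step lies inside that span. The barrier at B3LYP-D3(BJ)/def2-SVP with the class's median added came within 0.4 kcal/mol of the barrier at ωB97M-V/def2-TZVP in eight of ten or more of these steps: allow for as much on a next step of the class. Tried on this step: 49.6 kcal/mol expected, 49.3 kcal/mol found at ωB97M-V/def2-TZVP: off by 0.3 kcal/mol, inside the allowance.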